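The forecaster thought first of the nitrogen bridge in the bicyclic frame. The step as drawn is `CC(C)(C)C(=O)[C@H]1C[C@H:2]2[N:4]=[N:8][C@@H:7]1[CH:5]=[N:6]2>>CC(C)(C)C(=O)[C@H]1C[CH:2]=[N:6][CH:5]=[CH:7]1.[N:8]#[N:4]`. As drawn, from left to right, this step is a retro-Diels-Alder loss of dinitrogen from the bicyclic adduct of an azine and an alkene.

How is the reactant built? C2 and C7 are the two bridgehead carbons, and three bridges of two atoms each join them. One bridge is N4 and N8, doubly bonded to each other. A second is C5 and N6, also doubly bonded. The third is the methylene carbon next to C2 and the ring carbon next to C7. That ring carbon carries the ketone with its tert-butyl group, and neither group takes part in the change as drawn.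

What must happen to these bonds? Two bonds break, C7-N8 and N4-C2, and dinitrogen leaves with N4 and N8 as its atoms. N8-N4 rises to a triple bond. C7-C5 rises to a double bond, C2-N6 rises to a double bond, and N6-C5 drops to a single bond. A six-membered ring stays behind, holding C2, N6, C5, C7, the ketone-bearing carbon and the methylene carbon.

What would a reader of these structures guess about the saddle point? The forecaster reasoned that the loss of dinitrogen should release a very large amount of energy. From this it inferred that the transition state should be early and should resemble the reactant. The forecaster judged that the two breaking bonds should differ. To the forecaster, carbon-nitrogen double-bond character at C2 should develop more readily than carbon-carbon double-bond character at C7. It concluded that C7-N8 should be the shorter of the pair at the transition state. For the barrier, the forecaster judged that the acyl group should do little to the nitrogen bridge.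

What lengths does the optimised saddle point have? Start with C7-N8. The calculation has C7-N8 at 1.51 Å at the reactant end of the path and C7-N8 at 1.87 Å at the transition state. The forecast of 2.12 Å for C7-N8 was 0.25 Å too long. The other breaking bond runs from N4-C2 at 1.51 Å at the reactant end of the path to N4-C2 at 1.78 Å at the transition state. The forecast of 2.20 Å for N4-C2 was 0.42 Å too long. Side by side, C7-N8 at the transition state, 1.87 Å, is longer than N4-C2, 1.78 Å. The forecast that C7-N8 would be the shorter of the pair does not hold. This saddle point has a single imaginary frequency of 514i cm-1. Of the stretching of the two breaking bonds in the imaginary mode, C7-N8 makes up 55%, and of the stretching of the two breaking bonds in the imaginary mode, N4-C2 makes up 45%.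

A second measure comes in here: bond orders are Wiberg bond orders in the IAO basis and charges are IAO charges, at B3LYP-D3(BJ)/def2-SVP. How far have the breaking bonds come at the saddle point? The bond order of C7-N8 at the transition state, 0.55, and that of N4-C2, 0.60, are about the same. C7-N8 has covered 41% of the way to its product bond order at the transition state, and N4-C2 has covered 36% of the way to its product bond order. On average the two breaking bonds stand at 38% of their change in bond order, with a synchronicity of 0.93 at the transition state. The blind forecast that the transition state would be early holds: the saddle point is early. As for the course of the path, the path runs in one stage.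

What of the bonds that stay? The nitrogen bridge has an N8-N4 bond order of 2.34 at the transition state. The ring atoms show a C7-C5 bond order of 1.26, a C2-N6 bond order of 1.26 and an N6-C5 bond order of 1.58.

And the charges on the four atoms of the breaking bonds? One carbon goes from C7 with a charge of -0.08 e at the reactant end of the path to C7 with a charge of -0.11 e at the transition state. The other carbon goes from C2 with a charge of 0.05 e at the reactant end of the path to C2 with a charge of 0.06 e at the transition state. One departing nitrogen goes from N8 with a charge of -0.11 e at the reactant end of the path to N8 with a charge of -0.07 e at the transition state. Its partner goes from N4 with a charge of -0.10 e at the reactant end of the path to N4 with a charge of -0.05 e at the transition state.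

How much energy is at stake? Unless something else is named, an energy here is an electronic energy at M06-2X/def2-TZVP on geometries from B3LYP-D3(BJ)/def2-SVP in the gas phase, and a barrier is counted from the reactant at its lowest located minimum. The balance of the whole step comes to a -36.9 kcal/mol reaction energy in electronic energy between the separate, relaxed molecules of the two sides at M06-2X/def2-TZVP//B3LYP-D3(BJ)/def2-SVP in the gas phase.

What does a continuum around the molecule do to the climb? Going from the gas phase to the SMD (solvation model based on density) continuum model of toluene at B3LYP-D3(BJ)/def2-SVP, in electronic energy, raises the barrier, counted from the reactant at its lowest located minimum, by 1.1 kcal/mol. Going from the gas phase to a conductor-like polarizable continuum model of acetonitrile at B3LYP-D3(BJ)/def2-SVP, in electronic energy, raises the barrier, counted from the reactant at its lowest located minimum, by 1.9 kcal/mol. Going from the gas phase to the SMD (solvation model based on density) continuum model of acetonitrile at B3LYP-D3(BJ)/def2-SVP, in electronic energy, raises the barrier, counted from the reactant at its lowest located minimum, by 2.4 kcal/mol.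

How high is the saddle point itself? With the saddle point and the minima on both sides kept as optimised at B3LYP-D3(BJ)/def2-SVP, the barrier in electronic energy above the reactant at its lowest located minimum in the gas phase comes to 7.7 kcal/mol at B3LYP-D3(BJ)/def2-SVP, 7.6 kcal/mol at B3LYP-D3(BJ)/6-31G(d), 11.4 kcal/mol at PBE0-D3(BJ)/def2-SVP, 11.5 kcal/mol at ωB97X-D/6-311+G(d,p) and 9.7 kcal/mol at M06-2X/def2-TZVP. The blind forecast of 22.0 kcal/mol for the barrier in electronic energy above the reactant at its lowest located minimum at M06-2X/def2-TZVP//B3LYP-D3(BJ)/def2-SVP in the gas phase was 12.3 kcal/mol too high.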